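Both reactions pair the ketenimine `C=C=N` with a methyl imidate, and in both the same four atoms react. In the hydroxymethyl member the imidate is `[H]/N=[C:8](\CO)[O:3]C`, and the whole reaction is `[H]/N=[C:8](\CO)[O:3]C.N=[C:1]=[CH2:9]>>[H]/N=[C:1](\[O:3]C)[CH2:9]/[C:8](CO)=N/[H]`. In the ethyl member the imidate is `[H]/N=[C:8](\CC)[O:3]C`. The group that varies stands on C8 itself, an atom that takes part in two of the changing bonds. Between reactants and product C9-C8 forms, C1-O3 forms, and C8-O3 breaks. The reacting atoms C1, O3, C8 and C9 form a ring of four atoms at the transition state. The methyl group on O3, the imine nitrogen on C8 and the nitrogen on C1 are the same in the two members.

The forecaster reasoned that the ethyl group would feed electron density toward C8 and steady its bond to O3. It reasoned that the oxygen of the hydroxymethyl group would draw density away from C8, so that C8 should accept C9 more willingly and O3 should be given up more readily. The forecaster thought that the hydroxyl hydrogen could also find a nitrogen to lean on at the transition state, and that a like contact within the imidate reactant might cancel part of this gain. The forecaster expected the hydroxymethyl member to have the lower barrier, with only a narrow gap between the two.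

A convention for the energies comes before any of them: barriers are counted from the separate reactants, each as the data set optimised it on its own; unless something else is named they are given in electronic energy, in the gas phase, at B3LYP-D3/TZVP. The energies are the RGD1 data set's own, at B3LYP-D3/TZVP; the set assigned each saddle point to its reaction with a trained classifier and reports no path followed from any of them at a DFT level; bond orders and charges are ours, at B3LYP-D3(BJ)/def2-SVP on the data set's geometries. As to which member: the blind forecast that the hydroxymethyl member would have the lower barrier holds: the barrier in electronic energy at B3LYP-D3/TZVP in the gas phase (above the separate reactants, each as the data set optimised it on its own) for the hydroxymethyl member, 49.5 kcal/mol, is lower than that for the ethyl member, 56.7 kcal/mol. In the calculation, the barrier in electronic energy at B3LYP-D3/TZVP in the gas phase (above the separate reactants, each as the data set optimised it on its own) of the ethyl member lies 7.2 kcal/mol above that of the hydroxymethyl member. The blind forecast of 1.5 kcal/mol for the gap by which the hydroxymethyl member would lie below the other, both barriers taken in electronic energy at B3LYP-D3/TZVP in the gas phase (above the separate reactants, each as the data set optimised it on its own), came out 5.7 kcal/mol too small.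

The transition states can now be set side by side, bond by bond. The varied group stands on C8, and the bonds to ask about at once are C9-C8 and C8-O3. The optimised saddle point of the hydroxymethyl member has lengths of 2.11 Å for C9-C8 and 1.56 Å for C1-O3 and 1.66 Å for C8-O3 at the transition state of the hydroxymethyl member. That of the ethyl member has lengths of 2.11 Å for C9-C8 and 1.61 Å for C1-O3 and 1.64 Å for C8-O3 at the transition state of the ethyl member. A word on terms is needed here: by bond order is meant the Wiberg bond order in the IAO basis, at B3LYP-D3(BJ)/def2-SVP on the data set's geometries. With that in place, the two members are about the same in the C9-C8 distance, the C8-O3 distance, the mean share of their change in bond order that the three forming and breaking bonds have made and the synchronicity, all at the transition state. On where the saddle points stand between the two sides, the transition state is central in both members.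

What remains is the bond that takes up O3 on the ketenimine carbon: C1-O3 at the transition state of the hydroxymethyl member, 1.56 Å, is shorter than that bond at the transition state of the ethyl member, 1.61 Å. The two bonds to O3 can also be compared within each member. For the hydroxymethyl member, C8-O3 at the transition state of the hydroxymethyl member, 1.66 Å, is longer than C1-O3, 1.56 Å. For the ethyl member, C1-O3 at the transition state of the ethyl member, 1.61 Å, and C8-O3, 1.64 Å, are about the same.

The product side is one molecule in each case, `[H]/N=C(\CO)C/C(=N/[H])OC` and `[H]/N=C(/C/C(CC)=N/[H])OC`. For the energies of reaction, the reaction energy in electronic energy at B3LYP-D3/TZVP in the gas phase (between the molecules of the two sides, each as the data set optimised it on its own) for the ethyl member, -27.4 kcal/mol, is higher than that for the hydroxymethyl member, -35.5 kcal/mol.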